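Groups on the reacting atoms, straight off the drawing: `N#CC/[CH:7]=[S+:9]/[O-:5].C[C:4]#[C:6]Br>>C[C:4]1=[C:6](Br)[O:5][S:9][C@H:7]1CC#N`. Two molecules stand left of the arrow. In the sulfine, C7 is doubly bonded to S9, and S9 carries O5; the formal charges are drawn as plus on S9 and minus on O5. C7 bears one hydrogen and a methylene group. The cyano group stands on that methylene, so it sits on the atom next to C7, not on C7 itself. S9 carries no substituent beyond C7 and O5, and O5 is bonded to S9 alone. In the alkyne, C4 and C6 are triply bonded. C4 bears a methyl group and C6 bears bromine, and neither carbon has a hydrogen.

As drawn, from left to right, this step is a 1,3-dipolar cycloaddition of a sulfine (a thiocarbonyl oxide) to an alkyne.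

Note to self on the connections: two bonds form, C7-C4 and O5-C6. C7 joins the alkyne carbon with the methyl group, and O5 joins the alkyne carbon with the bromine. No bond breaks outright. C7-S9 drops to a single bond. C4-C6 goes from triple to double as drawn. The link between S9 and O5 is drawn single on both sides of the arrow.

Walking round the product: C4 carries the methyl group and is doubly bonded to C6; C6 carries bromine and is bonded to O5; O5 is bonded to S9; S9 is bonded to C7; and C7 is bonded to C4, which closes the ring. C7 still bears its hydrogen and the methylene with the cyano group, and the product is drawn with a defined configuration at C7. The formal charges are gone from the drawing. The methyl group, the bromine and the cyano-bearing methylene all stay on the atoms that held them, and none of their bonds is among those that change. At the saddle point the reacting atoms form a ring of five atoms: C7, C4, C6, O5 and S9.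

Counted from the complex of the two partners, the energies are electronic, at B3LYP-D3(BJ)/def2-SVP in the gas phase; how far a bond has come is measured by the share made of its change in Wiberg bond order from end to end of the path. 21.2 kcal/mol is the barrier, -61.0 kcal/mol the reaction energy. The saddle point in numbers: C7-C4 2.28 Å (bond order 0.31) and O5-C6 2.20 Å (bond order 0.26). The 405 steps of its class, computed alike, have a median of 30% for how far the two forming bonds have come at the saddle point, and eight of ten lie between 28% and 31%; here it is 28% on the mean: this step lies at the lower edge of that span, within a point of its end. These steps split at their median reaction energy, -57.5 kcal/mol: the more downhill half has its saddle points at a median of 29%, the other half at 30%: within a point of each other: in this class the two halves do not part; this step is of the more downhill half. Three classes computed alike, in the order of their median reaction energies, each with that median and with the median of how far the bonds have come at its saddle points: this step's own class, 405 steps: -57.5 kcal/mol, 30%; 2,117 steps of the kind a Claisen-type [3,3]-sigmatropic rearrangement of an allyl vinyl or allyl aryl ether, sulfide or amine: -16.3 kcal/mol, 44%; 508 steps of the kind a [1,5]-sigmatropic hydrogen shift: -3.4 kcal/mol, 49%. In this step's class the bonds have come within 2 points of the class's median in eight of ten or more of the steps: so much to allow for on a next step of the class. The def2-SVP basis is too small for the bonds of oxidised sulfur. On the same geometries the more reliable ωB97M-V/def2-TZVP gives this step a barrier of 29.1 kcal/mol and a reaction energy of -51.9 kcal/mol. At ωB97M-V/def2-TZVP the median reaction energy for this step's class would be about -50 kcal/mol in place of -57.5 kcal/mol.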